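The bonds to be made and broken stand between the labelled atoms of `C[Si](C)(C)C[C@H:8]1[CH:9]=[CH:7][CH2:4][N:3]=[N:2]1>>C[Si](C)(C)C/[CH:8]=[CH:9]/[CH:7]=[CH2:4].[N:3]#[N:2]`. The step drawn here, read from left to right, is a retro-Diels-Alder loss of dinitrogen from a 3,6-dihydropyridazine to a diene. C8-N2 and C4-N3 are the two bonds that break, and no bond appears between atoms that are unbonded on the reactant side. The reactant is a six-membered ring, closed through C8, C9, C7, C4, N3 and N2. Its two nitrogen atoms are joined by a double bond, and another double bond links C9 and C7. C8 is a ring carbon that bears one hydrogen and a trimethylsilylmethyl group, and it is a stereocentre as drawn. C4 is a methylene carbon with two hydrogens. On the product side stand two molecules. N2 and N3 make up dinitrogen, `[N:3]#[N:2]`, in which N3-N2 is a triple bond. The other product is the diene `[CH2:4]=[CH:7]/[CH:9]=[CH:8]/C[Si](C)(C)C`, an open chain with the four carbons C8, C9, C7 and C4 in its backbone. C8-C9 rises to a double bond, C7-C4 rises to a double bond, and C9-C7 drops to a single bond. Across C8-C9 the drawing places the trimethylsilylmethyl group and C7 trans. The stereocentre at C8 is gone. The geometries come from B3LYP-D3(BJ)/def2-SVP and stay the same at both levels; by reaction energy is meant the difference between the separate, relaxed molecules of the two sides; the comparison is of electronic energies in the gas phase. From B3LYP/def2-SVP to B3LYP-D3(BJ)/def2-SVP this step's reaction energy goes from -39.8 kcal/mol to -33.5 kcal/mol; the shift is +6.3 kcal/mol. In this class, with 345 steps counted, shifts run from +3.3 kcal/mol to +5.6 kcal/mol in eight cases of ten, with a median of +3.9 kcal/mol; among those counted, this step lies over that span. On a further step of the class, add 3.9 kcal/mol to the value at B3LYP/def2-SVP, and the result estimates its reaction energy at B3LYP-D3(BJ)/def2-SVP; the margin is 1.7 kcal/mol, as far as that span reaches from the median; such a margin covers the move from one level to the other and says nothing of the error left at the second. For this step the rule yields -39.8 kcal/mol plus 3.9 kcal/mol, that is -35.9 kcal/mol; the value computed at B3LYP-D3(BJ)/def2-SVP is -33.5 kcal/mol, a gap of 2.4 kcal/mol, outside the margin.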